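How high is the barrier of the step `C1CC1[N+:9](=[CH2:2])[O-:8].Clc1cccc([C:7]#[CH:6])c1>>Clc1cccc([C:7]2=[CH:6][O:8][N:9](C3CC3)[CH2:2]2)c1`, and what does its transition state look like?

The forecaster could see the structures and the bonds that change, but it could see no number of the calculation. As drawn, from left to right, this step is a 1,3-dipolar cycloaddition of a nitrone to an alkyne. Partner A is `[CH2:2]=[N+:9]([O-:8])C1CC1`, which bears C2, O8 and N9, and partner B is `[CH:6]#[C:7]c1cccc(Cl)c1`, which bears C6 and C7. In partner A, C2 is the methylene end of the dipole and is bonded to N9. N9 also bears O8 and the cyclopropyl ring, and it carries the positive formal charge, while O8 carries the negative one. In partner B, C6 is the terminal alkyne carbon and C7 is the internal one, which bears the chlorophenyl ring. Two bonds form, C2-C7 and O8-C6, and a ring of five atoms closes. C2-N9 drops to a single bond and C7-C6 drops to a double bond.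

The forecaster reasoned that the alkyne would be a poor dipolarophile. It expected the chlorine, weakly withdrawing and meta on the ring, to give little acceleration. Bending the reacting carbons out of linearity should also cost energy at the transition state. The forecaster concluded that the barrier would be that of an unactivated pair. For the geometry, the forecaster argued that C2-C7 would be the more advanced bond, since the nitrone carbon should build a conjugated partial bond at the aryl-bearing carbon. It expected O8-C6 to lag at a longer distance. The forecaster judged that a closure forming two sigma bonds with release of energy should give an early transition state.

The optimised saddle point has a single imaginary frequency of 422i cm-1. Within this mode, C2-C7 makes up 62% of the stretching of the two forming bonds in the imaginary mode, and O8-C6 makes up 38% of the stretching of the two forming bonds in the imaginary mode. The new carbon-carbon contact stands at a C2-C7 distance of 2.21 Å at the transition state; the forecast of 2.20 Å for C2-C7 came out 0.01 Å too short, which counts as a hit. The carbon-oxygen contact stands at an O8-C6 distance of 2.02 Å; the forecast of 2.35 Å for O8-C6 came out 0.33 Å too long. In the finished ring the calculation has a C2-C7 distance of 1.51 Å at the product end of the path and an O8-C6 distance of 1.35 Å.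

How far have the bonds come at this point? By bond order is meant the Wiberg bond order in the IAO basis, by charge the IAO charge, at B3LYP-D3(BJ)/def2-SVP. The two forming bonds reach a bond order of 0.33 for C2-C7 at the transition state and a bond order of 0.37 for O8-C6. The same structure carries a bond order of 1.40 for C2-N9, a bond order of 2.42 for C7-C6 and a bond order of 1.21 for N9-O8. On average the two forming bonds stand at 33% of their change in bond order. The blind forecast that the transition state would be early holds: the saddle point is early. Along the path the bonds change in one stage, and along the path C2-C7 and O8-C6 change together. Charge passes between the molecules as well: partner A has given up 0.07 e of charge at the transition state, and partner B has taken up 0.07 e of charge at the transition state.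

The energy comes next. What follows is electronic energy at ωB97M-V/def2-TZVP on geometries from B3LYP-D3(BJ)/def2-SVP in the gas phase, with each barrier counted from the separated molecules, wherever nothing else is named. Across the whole step the calculation reaches a reaction energy that comes to -51.1 kcal/mol between the separate, relaxed molecules of the two sides, in electronic energy at ωB97M-V/def2-TZVP//B3LYP-D3(BJ)/def2-SVP in the gas phase. For the frontier orbitals, the gap from the HOMO of partner A to the LUMO of partner B at B3LYP-D3(BJ)/def2-SVP, 4.8 eV, is smaller than the gap from the HOMO of partner B to the LUMO of partner A at B3LYP-D3(BJ)/def2-SVP, 6.0 eV. Split by partner, the 12.4 kcal/mol of electronic energy to distort partner A, the 11.7 kcal/mol of electronic energy to distort partner B and the electronic interaction energy of -14.4 kcal/mol between them add up to the barrier of 9.7 kcal/mol in electronic energy above the separated molecules at B3LYP-D3(BJ)/def2-SVP in the gas phase. The computed climb to the saddle point is a 14.1 kcal/mol barrier above the separated molecules, in electronic energy at ωB97M-V/def2-TZVP//B3LYP-D3(BJ)/def2-SVP in the gas phase. The blind forecast of 15.0 kcal/mol for the barrier in electronic energy above the separated molecules at ωB97M-V/def2-TZVP//B3LYP-D3(BJ)/def2-SVP in the gas phase came out 0.9 kcal/mol too high, which counts as a hit.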